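`C1CC1[N+:1]([BH3-:4])=[CH2:3]`

The question: how far does the computed barrier of the step below differ from one level of theory to another?

The answer starts at the structures. N1 carries three groups: a cyclopropyl ring of three carbons, the methylene carbon C3 joined to it by a double bond, and the boron atom B4. B4 holds three hydrogens, one of them H4. N1 bears a formal positive charge and B4 a formal negative charge. C3 has two hydrogens and stands across N1 from B4. The reaction as drawn is `C1CC1[N+:1]([BH3-:4])=[CH2:3]>>C1CC1[N:1]([BH2:4])[CH3:3]`. On the right-hand side C3 is a methyl carbon holding the former H4, B4 keeps two hydrogens, and both formal charges are gone. Reading the two sides against each other, H4-C3 forms and B4-H4 breaks. C3-N1 drops to a single bond.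

As drawn, from left to right, this step is a hydride shift from boron to carbon in the Lewis adduct of a borane and an imine. The step starts from the Lewis adduct of the borane and the imine, and the B-N bond stays; the saddle point and the path are computed here for that adduct alone, in the gas phase.

The saddle point and the minima on both sides were optimised at B3LYP-D3(BJ)/def2-SVP, the geometry's own level. Every other level in this answer is a single point on those structures. Two things stay open. What does going from the geometry's own level to each of the others do to the barrier? And what value does each level give for the barrier and for the reaction energy? Energies are given in electronic energy at B3LYP-D3(BJ)/def2-SVP in the gas phase and a barrier is counted from the reactant at its lowest located minimum, unless something else is named.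

The shifts come first, one functional after another and one basis set after another. The opening pair of levels shares one functional and differs in basis set. With B3LYP-D3(BJ)/def2-SVP as the reference, M06-2X/6-311+G(d,p)//B3LYP-D3(BJ)/def2-SVP gives a barrier, counted from the reactant at its lowest located minimum, that is 1.7 kcal/mol lower, in electronic energy in the gas phase. The other member of that pair takes the second basis set. With B3LYP-D3(BJ)/def2-SVP as the reference, M06-2X/def2-TZVP//B3LYP-D3(BJ)/def2-SVP gives a barrier, counted from the reactant at its lowest located minimum, that is 1.4 kcal/mol lower, in electronic energy in the gas phase. A further functional comes next, on the basis set of the geometry's own level. With B3LYP-D3(BJ)/def2-SVP as the reference, PBE0-D3(BJ)/def2-SVP//B3LYP-D3(BJ)/def2-SVP gives a barrier, counted from the reactant at its lowest located minimum, that is 1.8 kcal/mol lower, in electronic energy in the gas phase. The last pair again shares one functional, and its first member has the basis set already met at the opening of this series. With B3LYP-D3(BJ)/def2-SVP as the reference, ωB97X-D/6-311+G(d,p)//B3LYP-D3(BJ)/def2-SVP gives a barrier, counted from the reactant at its lowest located minimum, that is 1.5 kcal/mol lower, in electronic energy in the gas phase. Its second member returns to the basis set of the geometry's own level. With B3LYP-D3(BJ)/def2-SVP as the reference, ωB97X-D/def2-SVP//B3LYP-D3(BJ)/def2-SVP moves the barrier, counted from the reactant at its lowest located minimum, by no more than 0.9 kcal/mol, in electronic energy in the gas phase: the two values count as about the same.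

The barriers themselves stand in the same order of levels, headed by the geometry's own. Keeping the structures of the saddle point and of the minima on both sides as B3LYP-D3(BJ)/def2-SVP gave them, the barrier in electronic energy above the reactant at its lowest located minimum in the gas phase is 31.1 kcal/mol at B3LYP-D3(BJ)/def2-SVP, 29.4 kcal/mol at M06-2X/6-311+G(d,p), 29.7 kcal/mol at M06-2X/def2-TZVP, 29.3 kcal/mol at PBE0-D3(BJ)/def2-SVP, 29.6 kcal/mol at ωB97X-D/6-311+G(d,p) and 30.2 kcal/mol at ωB97X-D/def2-SVP.

Now the reaction energy, which compares the two minima on either side of the saddle point. The step carries a -29.5 kcal/mol reaction energy between the reactant and the product, each at its lowest located minimum, in electronic energy at B3LYP-D3(BJ)/def2-SVP in the gas phase. Taking the single points in the same order, the series opens with a -31.4 kcal/mol reaction energy between the reactant and the product, each at its lowest located minimum, in electronic energy at M06-2X/6-311+G(d,p)//B3LYP-D3(BJ)/def2-SVP in the gas phase. Beside it stands a -30.4 kcal/mol reaction energy between the reactant and the product, each at its lowest located minimum, in electronic energy at M06-2X/def2-TZVP//B3LYP-D3(BJ)/def2-SVP in the gas phase. The next entry is a -30.4 kcal/mol reaction energy between the reactant and the product, each at its lowest located minimum, in electronic energy at PBE0-D3(BJ)/def2-SVP//B3LYP-D3(BJ)/def2-SVP in the gas phase. The last pair begins with a -31.4 kcal/mol reaction energy between the reactant and the product, each at its lowest located minimum, in electronic energy at ωB97X-D/6-311+G(d,p)//B3LYP-D3(BJ)/def2-SVP in the gas phase. The series closes with a -32.2 kcal/mol reaction energy between the reactant and the product, each at its lowest located minimum, in electronic energy at ωB97X-D/def2-SVP//B3LYP-D3(BJ)/def2-SVP in the gas phase.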